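Two bonds have to be made in `CC/[CH:2]=[CH:6]/[CH:9]=[CH2:4].FC[CH:8]=[O:3]>>CC[C@@H:2]1[CH:6]=[CH:9][CH2:4][O:3][C@@H:8]1CF`: C2-C8 and C4-O3. Nothing gets cut outright. C8-O3 drops to a single bond, C2-C6 drops to a single bond, C9-C4 drops to a single bond, and C6-C9 rises to a double bond. Reading the drawing: C2 is the diene end carrying the ethyl group, C4 is the methylene end, C8 is the aldehyde carbon carrying the fluoromethyl group, and O3 is its oxygen. The product ring runs C2, C6, C9, C4, O3, C8 and back to C2, six atoms with one oxygen among them, and C6-C9 is its double bond. The step drawn here, read from left to right, is a hetero-Diels-Alder reaction of a diene with a heterodienophile.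

At the saddle point the reacting atoms form a ring of six atoms, and the shape is endo. The saddle point and the minima on both sides were optimised at B3LYP-D3(BJ)/def2-SVP in the gas phase; the other two levels are single points on those geometries.

What do I want on record for this step? How high does this saddle point sit at each level, and how large is the gap between the levels? What does each level give for the reaction energy?

For the bookkeeping, energies are given in electronic energy at B3LYP-D3(BJ)/def2-SVP in the gas phase and a barrier is counted from the separated molecules, unless something else is named. Shifts come first, one level at a time, starting from the geometry's own level. First, from B3LYP-D3(BJ)/def2-SVP to M06-2X/6-311+G(d,p)//B3LYP-D3(BJ)/def2-SVP the barrier, counted from the separated molecules, rises by 4.4 kcal/mol; both barriers are in electronic energy in the gas phase. Next, from B3LYP-D3(BJ)/def2-SVP to ωB97X-D/def2-TZVP//B3LYP-D3(BJ)/def2-SVP the barrier, counted from the separated molecules, rises by 8.1 kcal/mol; both barriers are in electronic energy in the gas phase.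

Where do the barriers themselves stand, in the same order of levels? On the geometries optimised at B3LYP-D3(BJ)/def2-SVP, the saddle point's and those of the minima on both sides, the barrier in electronic energy above the separated molecules in the gas phase comes to 16.7 kcal/mol at B3LYP-D3(BJ)/def2-SVP, 21.1 kcal/mol at M06-2X/6-311+G(d,p) and 24.8 kcal/mol at ωB97X-D/def2-TZVP.

Now the reaction energies, in that order again. The calculation gives a -27.8 kcal/mol reaction energy at B3LYP-D3(BJ)/def2-SVP in the gas phase, in electronic energy, between the separate, relaxed molecules of the two sides. Next in these notes stands a -29.9 kcal/mol reaction energy at M06-2X/6-311+G(d,p)//B3LYP-D3(BJ)/def2-SVP in the gas phase, in electronic energy, between the separate, relaxed molecules of the two sides. The closing entry is a -26.0 kcal/mol reaction energy at ωB97X-D/def2-TZVP//B3LYP-D3(BJ)/def2-SVP in the gas phase, in electronic energy, between the separate, relaxed molecules of the two sides.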